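The forecaster could see the two structures, the bonds that change, the level of theory and the medium; it could see no number of the calculation. The step as drawn is `CO[C:5](=O)[C@:7]1(C)[CH:6]=[CH:1][C:2](c2ccco2)=[CH:9]1>>CO[C:5](=O)[C@@H:9]1[C:7](C)=[CH:6][CH:1]=[C:2]1c1ccco1`. As drawn, from left to right, this step is a [1,5]-sigmatropic shift of an acyl group around a cyclopentadiene ring.

On the left stands a five-membered ring of C7, C6, C1, C2 and C9. C7 is its saturated carbon and carries a methyl group and the ester carbon C5. The ring double bonds are C1-C6 and C9-C2, and C2 bears the furyl group. On the right C9 is the saturated ring carbon and bears C5 and a hydrogen, while C7 keeps its methyl group. C5-C7 breaks and C5-C9 forms. C7-C6 and C2-C1 each rise to a double bond, and C9-C2 and C1-C6 each drop to a single bond.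

The forecaster reasoned that the ester carbon should be a good migrating group. It argued that the carbonyl could accept electron density from the diene in a bridging transition state. The forecaster expected a barrier clearly below that of a simple alkyl shift. The furyl group on C2 was thought to help slightly as a donor by raising the energy of the diene part. The methyl group on C7 should weaken the breaking bond a little. These effects together should fix the estimate of the barrier.

For the transition state, the forecaster pictured C5 roughly symmetrically above the ring edge between C7 and C9, with both partial bonds long. It reasoned that the furyl group would end up conjugated with the diene of the product, and it concluded that the step would run downhill. On that ground the forecaster expected the breaking bond C5-C7 to be somewhat shorter than the forming bond C5-C9. It still judged that the transition state would be central for a shift of this kind.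

Energies are given in electronic energy at ωB97M-V/def2-TZVP//B3LYP-D3(BJ)/def2-SVP in the gas phase, unless something else is named, and a barrier is counted from the reactant at its lowest located minimum. For this move of the ester carbon, the calculation gives a barrier in electronic energy above the reactant at its lowest located minimum at ωB97M-V/def2-TZVP//B3LYP-D3(BJ)/def2-SVP in the gas phase that comes to 30.3 kcal/mol. The blind forecast of 25.0 kcal/mol for the barrier in electronic energy above the reactant at its lowest located minimum at ωB97M-V/def2-TZVP//B3LYP-D3(BJ)/def2-SVP in the gas phase was 5.3 kcal/mol too low.

The geometry of the saddle point comes next. The bond that breaks starts from a C5-C7 distance of 1.53 Å at the reactant end of the path and reaches a C5-C7 distance of 1.86 Å at the transition state. The forecast of 2.08 Å for C5-C7 was 0.22 Å too long. The new bond stands at a C5-C9 distance of 1.85 Å and ends at a C5-C9 distance of 1.52 Å at the product end of the path. The blind forecast of 2.20 Å for C5-C9 at the transition state was 0.35 Å too long. C5-C9 at the transition state, 1.85 Å, and C5-C7, 1.86 Å, are about the same.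

By bond order is meant the Wiberg bond order in the IAO basis, by charge the IAO charge, at B3LYP-D3(BJ)/def2-SVP. The optimised saddle point has C5-C7 with a bond order of 0.46 at the transition state and C5-C9 with a bond order of 0.45. Within the ring it has C7-C6 with a bond order of 1.28 and C2-C1 with a bond order of 1.33. Beside these stand C9-C2 with a bond order of 1.29 and C1-C6 with a bond order of 1.50.

The migrating carbon shows a charge of 0.52 e on C5 at the reactant end of the path, beside a charge of 0.51 e on C5 at the transition state. The ring carbon it leaves has a charge of -0.01 e on C7 at the reactant end of the path, beside a charge of 0.01 e on C7 at the transition state. The ring carbon it joins has a charge of -0.16 e on C9 at the reactant end of the path, beside a charge of -0.15 e on C9 at the transition state.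

How far the two main bonds have come is the remaining question. C5-C7 has made 51% of its change in bond order, and C5-C9 has made 47% of its change in bond order. The two forming and breaking bonds have made 49% of their change in bond order on average. C5-C7 and C5-C9 are about equally far along at the transition state, and along the path C5-C7 and C5-C9 change together. The path has a single stage. As for the position of the saddle point on the path, the blind forecast that the transition state would be central holds: the transition state is central.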